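Begin with what the forecaster could see, and what it could not: the structures, the bonds that change, the level and the medium lay open, and every number of the calculation stayed hidden. You get the same view, so put yourself in that seat and read the drawing with me. Here is the reaction as drawn: `Cl/[CH:7]=[CH:6]/[CH:5]=[CH2:4].O=C[C:2](Cl)=[CH2:3]>>O=C[C@@:2]1(Cl)[CH2:4][CH:5]=[CH:6][C@@H:7](Cl)[CH2:3]1`. The step drawn here, read from left to right, is a Diels-Alder reaction. Partner A is `[CH2:4]=[CH:5]/[CH:6]=[CH:7]/Cl`, which bears C4, C5, C6 and C7, and partner B is `[CH2:3]=[C:2](Cl)C=O`, which bears C2 and C3.

Which carbon carries what? In partner A, C4 is a bare methylene end, and C7 at the other end of the chain carries a chlorine. In partner B, C2 carries a chlorine and a formyl group, and C3 is a bare methylene end. What has to happen? C4-C2 and C7-C3 form, a six-membered ring closes, C5-C6 rises to a double bond, and C4-C5, C6-C7 and C2-C3 each drop to a single bond. Both chlorines and the formyl group stay where they are in the product. That is everything the forecaster had, and you can now follow its reasoning through three questions: how high, how long, and how far along.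

How high should the barrier be? The forecaster reasoned that the aldehyde group would withdraw electrons from partner B and concentrate the reactivity at C3. The forecaster thought the chlorine on C7 would activate partner A only weakly. It judged that joining C7 to C3 would be the less favourable electronic match. From this it expected a barrier somewhat above that of an unsubstituted pairing.

And the two new bonds? The forecaster expected them to differ clearly at the transition state. It reasoned that C7-C3 would be the short bond since C3 would be the electron-poor carbon. It expected C4-C2 to be the long one since that bond would form at the substituted carbon. One bond would be only partly formed, and the forecaster concluded that the transition state would be early.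

Now open the calculation and take the same questions in turn. The transition state here is endo, with the formyl group s-cis to the C2-C3 double bond, and its reacting atoms form a ring of six. The path runs in one stage. Before any energy, you need the ground rules: unless something else is named, barriers are counted from the separated molecules and given in electronic energy, in the gas phase, at ωB97M-V/def2-TZVP//B3LYP-D3(BJ)/def2-SVP. The calculation opens with a barrier of 9.5 kcal/mol above the separated molecules, in electronic energy at B3LYP-D3(BJ)/def2-SVP in the gas phase. How is that climb made up? The 18.7 kcal/mol of electronic energy to distort partner A, the 9.5 kcal/mol of electronic energy to distort partner B and the electronic interaction energy of -18.7 kcal/mol between them add up to the barrier of 9.5 kcal/mol in electronic energy above the separated molecules at B3LYP-D3(BJ)/def2-SVP in the gas phase. Compare the two partners: the electronic distortion energy of partner B at B3LYP-D3(BJ)/def2-SVP in the gas phase, 9.5 kcal/mol, is smaller than that of partner A, 18.7 kcal/mol. And what about the frontier orbitals? The gap from the HOMO of partner A to the LUMO of partner B at B3LYP-D3(BJ)/def2-SVP, 4.1 eV, is smaller than the gap from the HOMO of partner B to the LUMO of partner A at B3LYP-D3(BJ)/def2-SVP, 6.4 eV. The main figure of this case is a barrier of 16.7 kcal/mol above the separated molecules, in electronic energy at ωB97M-V/def2-TZVP//B3LYP-D3(BJ)/def2-SVP in the gas phase. The blind forecast of 17.5 kcal/mol for the barrier in electronic energy above the separated molecules at ωB97M-V/def2-TZVP//B3LYP-D3(BJ)/def2-SVP in the gas phase turned out 0.8 kcal/mol too high, which counts as a hit. Across the whole step, you arrive at a reaction energy that comes to -48.6 kcal/mol between the separate, relaxed molecules of the two sides, in electronic energy at ωB97M-V/def2-TZVP//B3LYP-D3(BJ)/def2-SVP in the gas phase.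

Turn now to the distances. The optimised structure has a C7-C3 distance of 2.06 Å at the transition state. The forecast of 2.10 Å for C7-C3 turned out 0.04 Å too long, which counts as a hit. Next comes a C4-C2 distance of 2.50 Å. The forecast of 2.52 Å for C4-C2 turned out 0.02 Å too long, which counts as a hit. For scale, look at a C4-C2 distance of 1.55 Å at the product end of the path and a C7-C3 distance of 1.53 Å.

How far along is the reaction at the saddle point? You need one more convention for that: the bond orders are of Wiberg's kind, in the IAO basis and the charges are IAO charges, at B3LYP-D3(BJ)/def2-SVP. The forming bonds stand at a bond order of 0.23 for C4-C2 at the transition state and a bond order of 0.46 for C7-C3. The chain of partner A shows a bond order of 1.37 for C5-C6, a bond order of 1.56 for C4-C5 and a bond order of 1.40 for C6-C7. Partner B shows a bond order of 1.42 for C2-C3. Charge moves as well: partner A has given up 0.12 e of charge at the transition state, and partner B has taken up 0.12 e of charge at the transition state. Now set the forming bonds against their whole journey. C4-C2 stands at 23% of its change in bond order at the transition state, and C7-C3 stands at 46% of its change in bond order. The two forming bonds have made 35% of their change in bond order on average. The blind forecast that the transition state would be early holds: this is an early transition state.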